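Take the groups around the reacting atoms as you see them in this drawing: `C[C:4](=[O:7])[C:5](C1OCCO1)=[C:6]=[O:1].CO[C:10]#[CH:9]>>CO[c:10]1[o:7][c:4](C)[c:5](C2OCCO2)[c:6](=[O:1])[cH:9]1`. As drawn, from left to right, this step is a [4+2] cycloaddition of an alpha-oxoketene with an alkyne to a 4H-pyran-4-one. What sits on each reacting atom? On the left you have the alpha-oxoketene: C6 is the central carbon of the ketene, double-bonded to O1 and to C5. C5 carries a dioxolane ring, joined through the ring carbon that stands between its two oxygens, and C5 is also bonded to C4. C4 is a ketone carbon, with O7 double-bonded to it and a methyl group as its remaining substituent. And the alkyne? It has two triple-bonded carbons: C10 bears a methoxy group, and C9 bears a hydrogen. Which atoms meet? O7, the ketone oxygen, bonds to C10, the carbon with the methoxy group, and C6 bonds to C9, the carbon with the hydrogen. Two bonds form, then: O7-C10 and C6-C9. What happens to the bonds in between? You can read that off the product. O7-C4 drops to a single bond, C4-C5 rises to a double bond, and C5-C6 drops to a single bond. C10-C9, a triple bond in the alkyne, drops to a double bond. The new ring has six atoms: O7, C4, C5, C6, C9 and C10. Barriers are heights above the separated molecules; the structures are the gas-phase ones throughout, and a solvent model is laid on them in single-point calculations; the barriers told here are electronic energies, all at B3LYP-D3(BJ)/def2-SVP. This step's barrier is 5.0 kcal/mol in the gas phase and 7.8 kcal/mol in a conductor-like polarizable continuum model of acetonitrile: the change of medium shifts the barrier by +2.8 kcal/mol. In the class as counted, 277 steps, this change of medium moves the barrier by +2.6 kcal/mol in the median; +1.4 kcal/mol to +3.3 kcal/mol covers eight of ten steps; this step belongs to those counted and lies within that span. With a further step of the class in view, add 2.6 kcal/mol to its barrier in the gas phase to estimate the one in the conductor-like model of acetonitrile, plus or minus 1.2 kcal/mol, the farthest that the span runs from its median; the margin takes up the spread of the shift: how near a continuum model comes to a real solvent is another matter. On the present step 5.0 kcal/mol plus 2.6 kcal/mol comes out at 7.6 kcal/mol; the calculation in the conductor-like model of acetonitrile gives 7.8 kcal/mol, and that leaves 0.2 kcal/mol, inside the margin; with nothing added the gap would be 2.8 kcal/mol. This step's gas-phase barrier is better taken from ωB97M-V/def2-TZVP, which on the same geometries gives 12.1 kcal/mol.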